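What has to change in `[H]/N=[C:9](/C)[C@@H:8](C)/[C:2](C)=[N:6]/C` to reach `[H]/N=[C:9](/C)[N:6](C)/[C:2](C)=[CH:8]\C`? C9-N6 forms and C8-C9 breaks. In words, the imine carbon C9 leaves the carbon C8 and ends on the nitrogen N6. The atom between these two is C2. In the drawn structures C8-C2 rises to a double bond, while C2-N6 drops to a single bond. The methyl groups and the N-H bond of the migrating group are drawn alike on both sides of the arrow.

Which atoms take part at the saddle point? C9, C8, C2 and N6 do, and there the reacting atoms form a ring of four atoms.

How high is the climb to that point, and what must be fixed before any such number means something? A convention is needed, and it is stated once: the level is B3LYP-D3(BJ)/def2-SVP in the gas phase and the energies are given in electronic energy, unless something else is named; a barrier is counted from the minimum at the reactant end of the path. The saddle point and the minima on both sides of it were optimised at that level; each other level is applied as a single point on those same structures.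

The sceptic's next questions concern the number's dependence on the level. What does the dispersion term do to the barrier? What does the change to the other level do to it?

The dispersion term is taken up by itself: at B3LYP-D3(BJ)/def2-SVP, in electronic energy, the D3(BJ) dispersion term moves the barrier, counted from the minimum at the reactant end of the path, by 0.2 kcal/mol, which counts as about the same.

The change of level is the next thing to know: going from B3LYP-D3(BJ)/def2-SVP to ωB97M-V/def2-TZVP//B3LYP-D3(BJ)/def2-SVP, in electronic energy in the gas phase, raises the barrier, counted from the minimum at the reactant end of the path, by 1.6 kcal/mol.

With the shifts told, what are the barriers themselves? For this migration of C9, with the saddle point and the minima on both sides kept as optimised at B3LYP-D3(BJ)/def2-SVP, the barrier in electronic energy above the minimum at the reactant end of the path in the gas phase comes to 53.1 kcal/mol at B3LYP-D3(BJ)/def2-SVP, 53.3 kcal/mol at B3LYP/def2-SVP and 54.7 kcal/mol at ωB97M-V/def2-TZVP.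

One question is left: where does the product end of the path lie against the reactant end? At the geometry's own level the computed answer is a -3.4 kcal/mol reaction energy in electronic energy between the minima at the two ends of the path at B3LYP-D3(BJ)/def2-SVP in the gas phase. With the dispersion term left out, the same two minima show a -2.4 kcal/mol reaction energy in electronic energy between the minima at the two ends of the path at B3LYP/def2-SVP//B3LYP-D3(BJ)/def2-SVP in the gas phase. The remaining single points on these minima yield a -1.4 kcal/mol reaction energy in electronic energy between the minima at the two ends of the path at ωB97M-V/def2-TZVP//B3LYP-D3(BJ)/def2-SVP in the gas phase.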